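The forecaster could see the reaction as drawn, `FC(F)(F)[C:1]([CH:9]=[C:4]=[O:7])=[O:6].C1CC[C:5](=[O:3])C1>>FC(F)(F)[C:1]1=[CH:9][C:4](=[O:7])[O:3][C:5]2(CCCC2)[O:6]1`. It could see which bonds change, along with the level and the medium of the calculation. It could see no energy, no length and no other number from the calculation. C1 bears the trifluoromethyl group, C4 is the central ketene carbon between C9 and O7, and C5 is the carbonyl carbon of a five-membered ring.

The step drawn here, read from left to right, is a [4+2] cycloaddition of an alpha-oxoketene with a carbonyl compound to a 1,3-dioxin-4-one. Partner A is `[O:7]=[C:4]=[CH:9][C:1](=[O:6])C(F)(F)F`, which bears C1, C4, O6, O7 and C9, and partner B is `[O:3]=[C:5]1CCCC1`, which bears O3 and C5.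

Two bonds form, O6-C5 and C4-O3. C1-C9 rises to a double bond, while O6-C1, C9-C4 and C5-O3 each drop to a single bond. The product holds a six-membered ring with two oxygens in it, spiro-joined to a five-membered ring.

The forecaster reasoned that C4 would be the most electrophilic site of partner A. It reasoned that the trifluoromethyl group on C1 would pull further density out of the four-atom unit running from O6 to C4. The forecaster expected O3 to approach C4 first, as a nucleophile. It pictured C5 becoming engaged only as negative charge built on O6. The forecaster concluded that C4-O3 would be a fairly advanced contact at the transition state and that O6-C5 would be a much longer separation. It judged that a ketone should be a poor partner in this role, and it judged that the ketene carbon should be exceptionally reactive. The forecaster expected the barrier to be a balance of those two. It pictured one bond ahead of the other and a bent ketene unit, and it concluded that the transition state would be central.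

The calculation can now speak, beginning with the geometry. The optimised saddle point has a single imaginary frequency of 112i cm-1. Its geometry has C4-O3 measuring 1.86 Å at the transition state, and the forecast of 1.85 Å for C4-O3 came out 0.01 Å too short, which counts as a hit. On the other side of the closing ring stands O6-C5 measuring 2.38 Å. The forecast of 2.35 Å for O6-C5 came out 0.03 Å too short, which counts as a hit. The path ends with C4-O3 measuring 1.38 Å at the product end of the path and O6-C5 measuring 1.45 Å.

The energies are next. For all of them, energies are given in electronic energy at ωB97M-V/def2-TZVP//B3LYP-D3(BJ)/def2-SVP in the gas phase, unless something else is named, and a barrier is counted from the separated molecules. The calculation finds a barrier of 6.4 kcal/mol in electronic energy above the complex of the two partners at ωB97M-V/def2-TZVP//B3LYP-D3(BJ)/def2-SVP in the gas phase. Beside it stands a barrier of -1.2 kcal/mol in electronic energy above the separated molecules at ωB97M-V/def2-TZVP//B3LYP-D3(BJ)/def2-SVP in the gas phase. The blind forecast of 21.0 kcal/mol for the barrier in electronic energy above the separated molecules at ωB97M-V/def2-TZVP//B3LYP-D3(BJ)/def2-SVP in the gas phase came out 22.2 kcal/mol too high. The minus sign means that the saddle point lies below the separated molecules, which first bind to a complex 7.6 kcal/mol below them.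

Across the whole step, the computed result is a reaction energy of -28.0 kcal/mol in electronic energy between the separate, relaxed molecules of the two sides at ωB97M-V/def2-TZVP//B3LYP-D3(BJ)/def2-SVP in the gas phase. The cost of reshaping enters with 17.4 kcal/mol of electronic energy to distort partner A into its transition-state shape at B3LYP-D3(BJ)/def2-SVP in the gas phase. For the ketone the figure is 2.1 kcal/mol of electronic energy to distort partner B into its transition-state shape at B3LYP-D3(BJ)/def2-SVP in the gas phase. Beside these stands an electronic interaction energy of -26.3 kcal/mol between the two distorted partners at the transition state at B3LYP-D3(BJ)/def2-SVP in the gas phase. On the frontier orbitals, the gap from the HOMO of partner A to the LUMO of partner B at B3LYP-D3(BJ)/def2-SVP, 7.4 eV, is larger than the gap from the HOMO of partner B to the LUMO of partner A at B3LYP-D3(BJ)/def2-SVP, 4.3 eV.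

The electronic structure of the saddle point comes last. Here by bond order is meant the Wiberg bond order in the IAO basis, by charge the IAO charge, at B3LYP-D3(BJ)/def2-SVP. The two new contacts show a C4-O3 bond order of 0.37 at the transition state and an O6-C5 bond order of 0.08. The framework of partner A shows a C1-C9 bond order of 1.26, an O6-C1 bond order of 1.63 and a C9-C4 bond order of 1.38. The remaining two bonds show a C5-O3 bond order of 1.65 and an O7-C4 bond order of 2.00. C4-O3 stands at 36% of its change in bond order, and O6-C5 stands at 9% of its change in bond order. On average the two forming bonds stand at 22% of their change in bond order. The motion at the saddle point divides in its own way: C4-O3 makes up 72% of the stretching of the two forming bonds in the imaginary mode, and O6-C5 makes up 28% of the stretching of the two forming bonds in the imaginary mode. The blind forecast that the transition state would be central does not hold: the transition state is early.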